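`Brc1ccc(S[C:3]([O:2][CH2:8][CH:1]=[CH2:4])=[S:5])cc1`

With S5-C4 to be made and O2-C8 to be broken in `Brc1ccc(S[C:3]([O:2][CH2:8][CH:1]=[CH2:4])=[S:5])cc1>>Brc1ccc(S[C:3](=[O:2])[S:5][CH2:4][CH:1]=[CH2:8])cc1`, what stands on each side of this step, and what changes at its labelled atoms?

As drawn, from left to right, this step is a [3,3] rearrangement of an O-allylic thiono compound to the S-allylic thiolo compound, drawn as one step.

In the reactant, C3 is a carbon with three neighbours: S5 by a double bond, O2 by a single bond, and an unlabelled sulfur that carries a para-bromophenyl ring. O2 bears an allyl group, whose methylene carbon C8 is joined to C1, and C1 is joined by a double bond to the terminal methylene carbon C4. The reacting atoms are the six of the chain S5, C3, O2, C8, C1, C4, and its end atoms S5 and C4 are the pair that joins. In the product, C3 is a carbonyl carbon with O2 as its oxygen, and S5 and the sulfur of the aryl group are its single-bonded neighbours. S5 bears the allyl group, attached through C4. C3-O2 rises to a double bond and S5-C3 drops to a single bond. C8-C1 rises to a double bond and C1-C4 drops to a single bond, which leaves C8 as the terminal methylene carbon. The allyl unit bears no substituent: C8 and C4 each carry two hydrogens and C1 carries one.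

A reaction energy is the difference between the reactant and the product, each at its lowest located minimum; electronic energies in the gas phase are used throughout; the geometries come from B3LYP-D3(BJ)/def2-SVP and stay the same at both levels. This step's reaction energy is -12.4 kcal/mol at B3LYP-D3(BJ)/def2-SVP and -14.9 kcal/mol at B3LYP-D3(BJ)/def2-TZVP; the shift is -2.5 kcal/mol. Over 367 counted steps of this class, the same change of level shifts the reaction energy by -2.3 kcal/mol in the median, by -2.7 kcal/mol to -1.8 kcal/mol in eight of ten; among those counted, this step lies inside that span. With a further step of this class in hand, the reaction energy at B3LYP-D3(BJ)/def2-TZVP is estimated as the one at B3LYP-D3(BJ)/def2-SVP less 2.3 kcal/mol; 0.5 kcal/mol is the margin (how far that span reaches from its median); it is the shift's spread that the margin measures: how near either level comes to the true value is another matter. Applied to this step, the rule turns -12.4 kcal/mol into -14.7 kcal/mol (less 2.3 kcal/mol), where B3LYP-D3(BJ)/def2-TZVP gives -14.9 kcal/mol, 0.2 kcal/mol away, inside the margin; taken over unchanged, the value at B3LYP-D3(BJ)/def2-SVP would lie 2.5 kcal/mol from the one at B3LYP-D3(BJ)/def2-TZVP.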